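In `COC[N:7]=[N+:6]=[N-:4].C[C:3]#[C:2]Br>>COC[n:7]1[n:6][n:4][c:2](Br)[c:3]1C` the bonds to be made are N7-C3 and N4-C2; nothing is broken outright, and N7-N6, N6-N4 and C3-C2 each give up bond order. As drawn, from left to right, this step is a 1,3-dipolar cycloaddition of an azide to an alkyne. The azide is methoxymethyl azide: a methyl group on oxygen, that oxygen on a methylene carbon, and that methylene carbon on N7. From N7 the chain runs on through N6, which carries the formal plus charge, to N4, which carries the formal minus charge and bears nothing else. The alkyne is a chain of three carbons: a methyl group on C3, the triple bond C3-C2, and a bromine on C2. Neither alkyne carbon bears a hydrogen. The two ends of the alkyne differ and the two ends of the azide differ, so the labels matter here. The drawing pairs them this way: N7, the nitrogen with the side chain, joins C3, the carbon with the methyl group, and N4, the bare nitrogen, joins C2, the carbon with the bromine. Every bond of the methoxymethyl group stays as drawn, and so do the carbon-bromine bond and the bond to the methyl group on C3. N7-N6 and N6-N4 are drawn as double bonds in the azide and C3-C2 as a triple bond, and all three end up as bonds of a ring. That five-membered ring of N7, N6, N4, C2 and C3 is what is new in the product, with the formal charges of the azide gone; N7 bears the methoxymethyl group, C3 the methyl group and C2 the bromine. Geometries from B3LYP-D3(BJ)/def2-SVP; on them electronic energies in the gas phase, barriers from the separated molecules. The barrier of this step: 15.8 kcal/mol at B3LYP-D3(BJ)/def2-SVP; 21.5 kcal/mol at ωB97M-V/def2-TZVP; the move, +5.7 kcal/mol. Eight of ten of the 131 steps of its class computed alike show a move between +5.1 kcal/mol and +6.7 kcal/mol, with a median of +5.8 kcal/mol: this step lies inside that span. The barrier at B3LYP-D3(BJ)/def2-SVP with the class's median added came within 0.9 kcal/mol of the barrier at ωB97M-V/def2-TZVP in eight of ten or more of these steps: allow for as much on a next step of the class. For this step too the sum came within the allowance: 21.6 kcal/mol, 0.1 kcal/mol from its barrier at ωB97M-V/def2-TZVP; taken as it is, the barrier at B3LYP-D3(BJ)/def2-SVP misses that at ωB97M-V/def2-TZVP by 5.7 kcal/mol; this step is itself among the 131 steps counted.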